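A: Start with the drawing, `C[C@H]1C[O:4][CH2:7][O:9]1`. It is a ring of five atoms in which C7 sits between the two oxygens O4 and O9 and carries H7. The methyl group stands on the ring carbon next to O9, away from C7.

B: And the product?

A: `C[C@@H](C[OH:4])[O+:9]=[CH-:7]`. The ring is open. O4 now carries the former H7 as a hydroxyl group at the chain end, and C7 is drawn with a negative formal charge, doubly bonded to a positively charged O9.

B: So which bonds are involved?

A: O4-H7 forms. C7-H7 breaks. O4-C7 breaks. H7, C7 and O4 make a ring of three atoms at the transition state.

B: What would one expect from the structures alone?

A: The forecaster reasoned that two strong bonds are given up for one hydroxyl bond and a carbon with too few neighbours. It expected a strongly uphill step. The forecaster thought the reverse reaction would be easy, so the barrier should lie only somewhat above the reaction energy.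

B: And the sequence?

A: The forecaster pictured the reverse reaction as beginning with attack of the oxygen lone pair on C7, with the proton expected to move afterwards. Read forward, H7 should settle on O4 first, and O4-C7 was expected to lengthen and break only then. The forecaster concluded that the transition state would be late and product-like, and that the path would run in two stages across one saddle.

B: Before we walk the path, fix the conventions.

A: For the energies, barriers are counted from the minimum at the reactant end of the path; unless something else is named they are given in electronic energy, in the gas phase, at B3LYP-D3(BJ)/def2-SVP. For the bonds, the bond orders are of Wiberg's kind, in the IAO basis and the charges are IAO charges.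

B: Then take a point on the reactant side. Where do H7 and O4 stand relative to C7?

A: The calculation gives that at 23% of the stretch of the path in which the bonds change the electronic energy at B3LYP-D3(BJ)/def2-SVP in the gas phase is 43.6 kcal/mol above the minimum at the reactant end of the path, with O4-H7 at 1.95 Å (bond order 0.01), C7-H7 at 1.09 Å (0.92), O4-C7 at 1.96 Å (0.69).

B: Where does the saddle lie along the stretch?

A: The calculation finds that the transition state lies at 51% of the stretch of the path in which the bonds change. On its position, the blind forecast that the transition state would be late does not hold: judged by how far the bond changes have come, the transition state is central.

B: How high is it?

A: The calculation gives a 77.1 kcal/mol barrier in electronic energy above the minimum at the reactant end of the path at B3LYP-D3(BJ)/def2-SVP in the gas phase. On the same geometry it gives an 80.2 kcal/mol barrier in electronic energy above the minimum at the reactant end of the path at ωB97M-V/def2-TZVP//B3LYP-D3(BJ)/def2-SVP in the gas phase.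

B: And the guess on the height?

A: Here the blind forecast of 80.0 kcal/mol for the barrier in electronic energy above the minimum at the reactant end of the path at B3LYP-D3(BJ)/def2-SVP in the gas phase came out 2.9 kcal/mol too high.

B: Now look beyond the saddle. What is left of the two bonds at C7, and how does the hydroxyl group stand?

A: According to the calculation, at 75% of the stretch of the path in which the bonds change the electronic energy at B3LYP-D3(BJ)/def2-SVP in the gas phase is 70.2 kcal/mol above the minimum at the reactant end of the path, with O4-H7 at 1.00 Å (bond order 0.77), C7-H7 at 1.84 Å (0.10), O4-C7 at 2.23 Å (0.21).

B: How do the halfway marks of the three bonds fall?

A: In the calculation O4-H7 reaches half of its change at 52% of the stretch of the path in which the bonds change, and C7-H7 reaches half of its change at 52% of that stretch. For the ring bond, O4-C7 reaches half of its change at 51% of that stretch.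

B: What does that leave of the proposed sequence?

A: On the sequence, the blind forecast that O4-H7 would change before O4-C7 along the path stays open: the calculation does not settle it.

B: And the form of the path as a whole?

A: On that, the forecast that the path would run in two stages does not hold: the path has a single stage.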